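Reading `CC(=O)[N-:4][N+:3](C)=[CH2:8].Br[C:7]#[CH:1]>>CC(=O)[N:4]1[N:3](C)[CH2:8][C:7](Br)=[CH:1]1`, the bonds to make are C8-C7 and N4-C1, while C8-N3 drops to a single bond and the C7-C1 triple bond drops to a double bond.

As drawn, from left to right, this step is a 1,3-dipolar cycloaddition of an azomethine imine to an alkyne.

The molecule on the left, `[CH2:8]=[N+:3](C)[N-:4]C(C)=O`, is a short open chain with the atoms C8, N3 and N4 in a row. C8 is a methylene end with two hydrogens, joined to N3 by a double bond. N3 carries a methyl group and the formal positive charge. N4 is joined to N3 by a single bond, and it carries an acetyl group and the formal negative charge. The two charges sit on neighbouring nitrogens, and the molecule as a whole is neutral.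

The partner is bromoacetylene, `[CH:1]#[C:7]Br`. C7 carries the bromine, C1 carries a hydrogen, and the two carbons are joined by a triple bond. The two ends of this alkyne differ, and so do the two ends of the chain C8, N3, N4. The drawing pairs them in one particular way: the methylene carbon C8 meets the bromine-bearing C7, and the acetyl-bearing N4 meets the hydrogen-bearing C1.

The product, `CC(=O)[N:4]1[CH:1]=[C:7](Br)[CH2:8][N:3]1C`, is a five-membered ring of N4, N3, C8, C7 and C1, and both formal charges are gone. C7 and C1 now share a ring double bond and keep their bromine and their hydrogen. C8 is a ring methylene between N3 and C7, and N4 now bears C1 as well as its acetyl group.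

Geometries from B3LYP-D3(BJ)/def2-SVP; on them electronic energies in the gas phase, barriers from the separated molecules. At B3LYP-D3(BJ)/def2-SVP this step's barrier is 7.2 kcal/mol, at B3LYP-D3(BJ)/def2-TZVP 10.1 kcal/mol: a move by +2.9 kcal/mol. For that change the class's median is +3.3 kcal/mol over 53 steps computed alike; eight of ten lie between +2.9 kcal/mol and +4.3 kcal/mol; this step lies at the lower edge of that span. For a next step of this class computed alike: add the class's median to the barrier at B3LYP-D3(BJ)/def2-SVP and allow for 1.0 kcal/mol: so near the sum came to the barrier at B3LYP-D3(BJ)/def2-TZVP in eight of ten or more of these steps. This step's own sum, 10.5 kcal/mol, misses its barrier at B3LYP-D3(BJ)/def2-TZVP by 0.4 kcal/mol: within the allowance.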